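Start with what the forecaster could see: the structures, the bonds that change, the level, the medium and what was asked. What could it not see? Any number of the calculation. You have the same view of the step as drawn: `[c:4]1([cH:2][c:6](ccc1)O)-c1cncc(-c2cc(ccc2)O)c1.[CH3:7]>>O[C:6]1=CC=C[C:4]([C@@H:2]1[CH3:7])c1cc(cnc1)-c1cc(O)ccc1`.

What happens here is an addition of a small carbon radical to a ring carbon of a six-membered aromatic ring.

Read the structures with me. The substrate has a central pyridine ring with a hydroxyphenyl ring on each side. C2 is bonded to C4, which bears the pyridine ring, and to C6, which bears the hydroxyl group. C2-C7 forms, and C4-C2 and C6-C2 drop to single bonds. In the product, C2 carries a hydrogen and the methyl group.

How high should the barrier be? The forecaster reasoned that the step should be clearly exothermic and that it would have to pay for part of the stabilization lost by the ring. The forecaster judged plain benzene a fair comparison, since it thought the methyl radical neither strongly electrophilic nor strongly nucleophilic. The forecaster reasoned that the unpaired electron of the adduct would spread onto C4 and C6. The pyridine ring at C4 should delocalize it further, and the oxygen lone pair at C6 should add a smaller stabilization. Would the neighbouring groups hinder the attack? The forecaster thought the penalty small, since it pictured the small radical approaching roughly perpendicular to the ring plane. It expected a barrier slightly below that of plain benzene.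

What should the transition state look like? An exothermic step should have an early transition state with a long forming bond. The forecaster reasoned that the stabilizing substituents would make it slightly earlier.

Now turn to the calculation. Both energies and geometries were taken from a neural network potential, OrbMol v2. The zero is the separated molecules, in gas-phase electronic energy.

How large is the barrier? The calculation shows a 7.0 kcal/mol barrier. The blind guess of 7.5 kcal/mol for the barrier ended up 0.5 kcal/mol too high. A single initial conformer underlies the barrier.

And the step as a whole? For that you get a reaction energy of -20.1 kcal/mol, between the isolated, relaxed molecules of the two sides.

Look next at the two ring bonds. You find C4-C2 measuring 1.39 Å at the reactant end and C6-C2 measuring 1.39 Å at the path's start. Then come C4-C2 measuring 1.41 Å in the transition state and C6-C2 measuring 1.41 Å in the transition structure. Then come C4-C2 measuring 1.51 Å at the product end of the path and C6-C2 measuring 1.50 Å at the product end of the path.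

And the new bond? You read C2-C7 measuring 1.55 Å at the product end of the path, and beside it C2-C7 measuring 2.20 Å at the saddle. The guess of 2.29 Å for C2-C7 ended up 0.09 Å too long. The potential was built to copy ωB97M-V in def2-TZVPD. The energy of the separated reactants was raised by four tenths of a kcal/mol, to match DFT on similar steps.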